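On the left of the arrow, one carbon carries an acetyl group and another carries a propyl group: `CC(=O)[CH:1]=[N+:3]=[N-:9].CCC[C:4]#[N:8]>>CCC[C:4]1=[N:8][N:9]=[N:3][C@H:1]1C(C)=O`. The step drawn here, read from left to right, is a 1,3-dipolar cycloaddition of a diazo compound to a nitrile.

The diazo compound is a chain of three atoms: C1, N3 and N9. C1 carries one hydrogen and the acetyl group, whose carbonyl carbon is bonded directly to C1, which places the ketone right next to a reacting atom. N3, the middle atom of the chain, is drawn with a formal plus charge. N9, the end atom, is drawn with a formal minus charge and bears no other group. In the nitrile, C4 carries the propyl chain of three carbons and is joined to N8 by a triple bond. N8 is the bare end of that molecule.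

Two bonds form in this step. C1-C4 forms between the diazo carbon and the nitrile carbon, and N9-N8 forms between the end nitrogen of the diazo group and the nitrile nitrogen. C4-N8 drops to a double bond, and C1-N3 drops to a single bond. The acetyl and propyl groups take no part in these changes, and every atom of both molecules ends up in the one product.

That product is a neutral molecule with a new five-membered ring of two carbons and three nitrogens. The formal charges on N3 and N9 are gone. C1 now bears four different neighbours: the hydrogen, the acetyl group, N3 and C4. The drawing gives it one defined configuration. C4 still carries the propyl group, and the three ring nitrogens bear no substituent.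

Gas phase, electronic energies, barriers from the separated molecules; the geometries come from B3LYP-D3(BJ)/def2-SVP. At M06-2X/def2-TZVP this step's barrier is 28.4 kcal/mol, at ωB97M-V/def2-TZVP 25.6 kcal/mol: a move by -2.8 kcal/mol. That move has a median of -1.7 kcal/mol in its class (44 steps computed alike) and runs from -2.8 kcal/mol to -1.0 kcal/mol in eight of ten: this step lies at the lower edge of that span. Add the class's median to a barrier at M06-2X/def2-TZVP: in eight of ten or more of these steps the sum lay within 1.1 kcal/mol of the barrier at ωB97M-V/def2-TZVP; on a next step of the class allow for as much. On this step itself 28.4 kcal/mol with the median added gives 26.7 kcal/mol, 1.1 kcal/mol from the 25.6 kcal/mol at ωB97M-V/def2-TZVP: within that allowance; without the median added the miss is 2.8 kcal/mol; this step is one of the 44 steps counted.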